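`C[CH:8]=[N+:2]=[N-:3].CCOC(=O)C[C:5]#[CH:9]`

Start with the bonds you have to make and break: what becomes of C8-C5, N3-C9, C8-N2 and C5-C9? Here is the reaction as drawn: `C[CH:8]=[N+:2]=[N-:3].CCOC(=O)C[C:5]#[CH:9]>>CCOC(=O)C[C:5]1=[CH:9][N:3]=[N:2][C@@H:8]1C`. As drawn, from left to right, this step is a 1,3-dipolar cycloaddition of a diazo compound to an alkyne.

Take the left side. The diazo compound is a chain of C8, N2 and N3: C8 carries a methyl group and one hydrogen and is double-bonded to N2, N2 has the formal plus charge, and N3, at the end of the chain, has the formal minus charge. Its partner is an ethyl ester with a terminal alkyne: C9 carries one hydrogen, and C5 carries a methylene group that leads to the ester carbonyl. What do you make new? C8-C5 forms, and N3-C9 forms. What is lost? No bond breaks outright. C8-N2 drops to a single bond, and C5-C9, a triple bond on the left, is a double bond on the right. On the right stands one neutral molecule, a five-membered ring of C5, C9, N3, N2 and C8, with N2 and N3 joined by a double bond and carrying no formal charges. C8 is drawn there as a stereocentre of defined configuration.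

A reaction energy is the difference between the separate, relaxed molecules of the two sides; one set of geometries, optimised at B3LYP-D3(BJ)/def2-SVP, serves both levels; the comparison is of electronic energies in the gas phase. This step's reaction energy reads -52.3 kcal/mol at B3LYP/def2-SVP and -59.1 kcal/mol at B3LYP-D3(BJ)/def2-SVP, a shift of -6.8 kcal/mol. Over 479 counted steps of this class, the same change of level shifts the reaction energy by -7.3 kcal/mol in the median, by -9.5 kcal/mol to -5.5 kcal/mol in eight of ten; this step, one of those counted, lies inside that span. With a further step of this class in hand, the class's rule gives its reaction energy at B3LYP-D3(BJ)/def2-SVP as the one at B3LYP/def2-SVP less 7.3 kcal/mol, with a margin of 2.2 kcal/mol, that span's farthest reach from its median; it is the shift's spread that the margin measures: how near either level comes to the true value is another matter. On this step: -52.3 kcal/mol less 7.3 kcal/mol gives -59.6 kcal/mol; the calculation at B3LYP-D3(BJ)/def2-SVP has -59.1 kcal/mol; 0.5 kcal/mol apart, inside the margin.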